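`Brc1ccc(C[C:3]#[CH:5])cc1.C[B:4](Cl)[Cl:2]`

Keep three bonds in view, C5-B4, C3-Cl2 and B4-Cl2, as you read the reaction: `Brc1ccc(C[C:3]#[CH:5])cc1.C[B:4](Cl)[Cl:2]>>C[B:4](Cl)/[CH:5]=[C:3](/Cc1ccc(Br)cc1)[Cl:2]`. The step drawn here, read from left to right, is a haloboration of an alkyne, boron and the halogen adding to one side over four centres. What are the two molecules? On the left you have a terminal alkyne, with C3 and C5 joined by a triple bond, and a boron compound, with B4 carrying a methyl group and two chlorines. What sits at the alkyne carbons? C5 bears a single hydrogen; C3 bears a methylene group, and that methylene is attached to a benzene ring with a bromine para to it. Which bonds change? C5-B4 forms at the hydrogen-bearing end, and C3-Cl2 forms at the end with the methylene. B4-Cl2 breaks: Cl2 passes from boron to C3. C5-C3, a triple bond on the left, is a double bond on the right. What do you find at each atom in the product? B4 has the methyl group, its second chlorine and C5. C3 has Cl2, the methylene and C5. Across C5-C3, B4 and Cl2 stand cis to one another. Barriers are heights above the separated molecules; the barriers told here are electronic energies, all at B3LYP-D3(BJ)/def2-SVP; the structures are the gas-phase ones throughout, and a solvent model is laid on them in single-point calculations. For this step a barrier of 8.9 kcal/mol in the gas phase stands beside one of 5.2 kcal/mol in a conductor-like polarizable continuum model of acetonitrile, a shift of -3.7 kcal/mol with the change of medium. Among the steps counted for the class, 56 in all, the shift of the barrier has -3.3 kcal/mol as its median and -5.6 kcal/mol to -1.0 kcal/mol as the span of eight in ten; this step, itself counted, lies within that span. With a further step of the class in view, its barrier in the gas phase less 3.3 kcal/mol stands for the one in the conductor-like model of acetonitrile, the margin being 2.3 kcal/mol (so far does the span reach from its median); the margin is on the shift alone, not on how true the continuum model is; the margin of this class is larger than half of its median shift (2.3 kcal/mol against 3.3 kcal/mol): in eight of ten counted steps the barrier shifts the same way, by -5.6 kcal/mol at one end and -1.0 kcal/mol at the other. With this step's own numbers the rule reads 8.9 kcal/mol less 3.3 kcal/mol, or 5.6 kcal/mol; the calculation in the conductor-like model of acetonitrile gives 5.2 kcal/mol; the two lie 0.4 kcal/mol apart, inside the margin; without the 3.3 kcal/mol of the rule the gap is 3.7 kcal/mol.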